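This case is best approached from the drawing. In the alkene `[CH2:2]=[C:10](Cl)C(=O)OC`, C2 and C10 share the double bond; C10 carries a chlorine and an ester group, while C2 is a methylene end. In the peracid `C[C:5](=[O:4])[O:7][OH:9]`, O9 carries H9 and is joined to O7, and O7 is joined to C5, which bears a methyl group and the carbonyl oxygen O4. The reaction as drawn is `COC(=O)[C:10](Cl)=[CH2:2].C[C:5](=[O:4])[O:7][OH:9]>>COC(=O)[C@:10]1(Cl)[CH2:2][O:9]1.C[C:5]([OH:4])=[O:7]`. As drawn, from left to right, this step is an epoxidation of an alkene by a peracid (the Prilezhaev reaction). The drawing requires three new bonds, C2-O9, C10-O9 and H9-O4, and the loss of two, O9-H9 and O9-O7. In the acid `C[C:5](=[O:7])[OH:4]`, the former H9 sits on O4 and O7 is the carbonyl oxygen.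

The forecaster reasoned that the attack of the peracid on the double bond would be electrophilic. It argued that the ester group and the chlorine on C10 should make the alkene a poor partner and push the barrier upward. One would expect the contact at C2 to develop with O9-O7 only beginning to lengthen, so C2-O9 should change earlier. The forecaster concluded that the transition state would be central. The forecaster pictured the whole motion as one continuous stage through a single transition state.

For the energies below, barriers are counted from the complex of the two partners; unless something else is named they are given in electronic energy, in the gas phase, at B3LYP-D3(BJ)/def2-SVP. The bond orders are of Wiberg's kind, in the IAO basis. The transition state in question has the s-cis shape, with the oxygen of the non-reacting carbonyl group on C10 on the same side of its bond to C10 as the double bond C2-C10. Attention belongs on O9 and its contacts with C2, C10, H9 and O7. In the calculation, at 3% of the stretch of the path in which the bonds change the electronic energy at B3LYP-D3(BJ)/def2-SVP in the gas phase is 12.9 kcal/mol above the complex of the two partners, with C2-O9 at 2.35 Å (bond order 0.05), C10-O9 at 2.67 Å (0.03), H9-O4 at 1.74 Å (0.10), O9-H9 at 0.99 Å (0.75), O9-O7 at 1.44 Å (0.95).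

Where does the transition state lie? The transition state lies at 40% of the stretch of the path in which the bonds change. The climb to this saddle point comes out as a barrier of 27.4 kcal/mol in electronic energy above the complex of the two partners at B3LYP-D3(BJ)/def2-SVP in the gas phase. Beside it stands a barrier of 36.3 kcal/mol in electronic energy above the complex of the two partners at ωB97M-V/def2-TZVP//B3LYP-D3(BJ)/def2-SVP in the gas phase. The blind forecast of 20.0 kcal/mol for the barrier in electronic energy above the complex of the two partners at B3LYP-D3(BJ)/def2-SVP in the gas phase lies 7.4 kcal/mol under the calculated value. On its place along the path, the blind forecast that the transition state would be central does not hold: judged by how far the bond changes have come, the transition state is early.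

In what sequence do the bonds around O9 change? Along the path C10-O9 lags behind C2-O9, and along the path O9-H9 lags behind O9-O7. C2-O9 is half changed at 39% of the stretch of the path in which the bonds change, and O9-O7 is half changed at 42% of that stretch. The blind forecast that C2-O9 would change before O9-O7 along the path does not hold: along the path C2-O9 and O9-O7 change together. In the transfer of H9, along the path H9-O4 and O9-H9 change together. Now the course as a whole. The blind forecast that the path would run in one stage holds: the path runs in one stage.

Then O9-O7 and C10-O9 call for attention. The path shows that at 49% of the stretch of the path in which the bonds change the electronic energy at B3LYP-D3(BJ)/def2-SVP in the gas phase is 25.5 kcal/mol above the complex of the two partners, with C2-O9 at 1.69 Å (bond order 0.63), C10-O9 at 2.23 Å (0.25), H9-O4 at 1.62 Å (0.17), O9-H9 at 1.02 Å (0.69), O9-O7 at 1.91 Å (0.38). The point at 49% of that stretch is not the path's end: its energy stands 73.2 kcal/mol above the minimum at the product end of the path. The calculation gives a reaction energy in electronic energy between the minima at the two ends of the path at B3LYP-D3(BJ)/def2-SVP in the gas phase that comes to -47.7 kcal/mol.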